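`N#C[C:9]#[N+:4][O-:3].COC[C:1](C(=O)OC)=[CH2:7]`

Let us start with the bonds: C9-C7 forms and O3-C1 forms. That joins `N#C[C:9]#[N+:4][O-:3]`, with its cyano group on C9 and a formal negative charge on O3, to the alkene `COC[C:1](C(=O)OC)=[CH2:7]`, where C1 carries both the ester group and the methoxymethyl group and C7 is a plain methylene end. As drawn, C9-N4 drops to a double bond and C7-C1 drops to a single bond. The product is `COC[C@@:1]1(C(=O)OC)[O:3][N:4]=[C:9](C#N)[CH2:7]1`, in which C1 has become a stereocentre bonded to O3. At the saddle point the reacting atoms form a ring of five atoms, O3, N4, C9, C7 and C1.

Now we need an energy, and with it a convention. For the whiteboard, what follows is electronic energy at B3LYP-D3(BJ)/def2-SVP in the gas phase wherever nothing else is named, with each barrier counted from the separated molecules. How high is the climb on the geometry's own level, and how far does the number differ when we keep these structures and only change the level?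

For the saddle point we write down a barrier of 8.1 kcal/mol in electronic energy above the separated molecules at B3LYP-D3(BJ)/def2-SVP in the gas phase. The product side comes with a reaction energy in electronic energy between the separate, relaxed molecules of the two sides at B3LYP-D3(BJ)/def2-SVP in the gas phase that comes to -41.6 kcal/mol.

We stay with the same family of names and take the other basis set next. Here the single points yield a barrier of 5.9 kcal/mol in electronic energy above the separated molecules at B3LYP-D3(BJ)/6-31G(d)//B3LYP-D3(BJ)/def2-SVP in the gas phase. As for the shift, in electronic energy in the gas phase, the change from B3LYP-D3(BJ)/def2-SVP to B3LYP-D3(BJ)/6-31G(d)//B3LYP-D3(BJ)/def2-SVP lowers the barrier, counted from the separated molecules, by 2.2 kcal/mol.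

Next on our list is the level whose name lacks the dispersion label. We find a barrier of 13.6 kcal/mol in electronic energy above the separated molecules at B3LYP/6-31G(d)//B3LYP-D3(BJ)/def2-SVP in the gas phase. Against our starting entry, in electronic energy in the gas phase, the change from B3LYP-D3(BJ)/def2-SVP to B3LYP/6-31G(d)//B3LYP-D3(BJ)/def2-SVP raises the barrier, counted from the separated molecules, by 5.5 kcal/mol. The reaction energy belongs beside it, and the calculation gives a reaction energy in electronic energy between the separate, relaxed molecules of the two sides at B3LYP/6-31G(d)//B3LYP-D3(BJ)/def2-SVP in the gas phase that comes to -39.4 kcal/mol.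

Then we turn to the second family of names, beginning with the basis set of the geometry. This entry is a barrier of 11.4 kcal/mol in electronic energy above the separated molecules at ωB97X-D/def2-SVP//B3LYP-D3(BJ)/def2-SVP in the gas phase. On the board we note that in electronic energy in the gas phase, the change from B3LYP-D3(BJ)/def2-SVP to ωB97X-D/def2-SVP//B3LYP-D3(BJ)/def2-SVP raises the barrier, counted from the separated molecules, by 3.3 kcal/mol.

What remains is the entry with the remaining basis set. For the product side we have a reaction energy in electronic energy between the separate, relaxed molecules of the two sides at ωB97X-D/6-311+G(d,p)//B3LYP-D3(BJ)/def2-SVP in the gas phase that comes to -48.0 kcal/mol. The saddle point stands at a barrier of 12.0 kcal/mol in electronic energy above the separated molecules at ωB97X-D/6-311+G(d,p)//B3LYP-D3(BJ)/def2-SVP in the gas phase. For the final line of our column, in electronic energy in the gas phase, the change from B3LYP-D3(BJ)/def2-SVP to ωB97X-D/6-311+G(d,p)//B3LYP-D3(BJ)/def2-SVP raises the barrier, counted from the separated molecules, by 3.9 kcal/mol.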